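What sits on the reacting atoms of `CC[S@@:6](=O)c1ncco1.C[C:2](=[O:7])[O:8][OH:5]>>CC[S@@:6](=O)(c1ncco1)=[O:5].C[C:2]([OH:7])=[O:8]`? S6 carries an ethyl group, an oxygen and a five-membered ring, bound through the ring carbon that lies between the ring nitrogen and the ring oxygen. The peracid has a methyl group and a double bond to O7 on C2, and a single bond from C2 to O8. O8 is joined to O5, and O5 bears H5.

The step drawn here, read from left to right, is an oxidation of a sulfoxide to a sulfone by a peracid. The barrier is computed for the neutral sulfoxide and the neutral peracid in the gas phase, so it gives no rate, and this step alone does not show how a sulfoxide compares with its sulfide.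

Which bonds change? O5 is the atom that reaches the sulfur: the S6-O5 bond forms, while the O5-O8 bond breaks and the O5-H5 bond breaks. H5 finds a new place on the carbonyl oxygen of the peracid, where the H5-O7 bond forms.

What do the products bear that is new? S6 now bears two oxygens beside its ethyl group and its ring. In the carboxylic acid, C2-O7 drops to a single bond, and O8-C2 rises to a double bond.

Gas phase, electronic energies, barriers from the separated molecules; the geometries come from B3LYP-D3(BJ)/def2-SVP. Between B3LYP-D3(BJ)/def2-SVP and ωB97M-V/def2-TZVP this step's barrier moves by +11.7 kcal/mol: from 10.0 kcal/mol to 21.7 kcal/mol. The 44 steps of its class computed alike show +11.9 kcal/mol in the median for that change, eight of ten between +11.0 kcal/mol and +13.0 kcal/mol: this step lies inside that span. For a next step of this class computed alike, add the class's median to its barrier at B3LYP-D3(BJ)/def2-SVP and allow 1.1 kcal/mol either way for the barrier at ωB97M-V/def2-TZVP: of the steps counted, eight of ten or more bear that out. Taken as it is, this step's barrier at B3LYP-D3(BJ)/def2-SVP misses the one at ωB97M-V/def2-TZVP by 11.7 kcal/mol; with the median added it reads 21.9 kcal/mol and misses by 0.2 kcal/mol: within the allowance. None of the 44 steps counted is this step.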